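A: The bonds to make and break stand in `C[C:1](=[O:8])[N:5](c1cc(F)cc(F)c1)[SiH3:7]>>C/[C:1]([O:8][SiH3:7])=[N:5]\c1cc(F)cc(F)c1`: Si7-O8 forms and Si7-N5 breaks.

B: Is that all the drawing changes around those atoms?

A: Those two are the drawn moves of the silicon. Between the other atoms, N5-C1 rises to a double bond and C1-O8 drops to a single bond.

B: And what stays where it is?

A: C1 keeps its methyl group, and N5 keeps the difluorophenyl ring. The two fluorine atoms stay on that ring on both sides of the arrow.

B: Give me the class of the step as drawn.

A: As drawn, from left to right, this step is a 1,3-shift of a silyl group from nitrogen to oxygen.

B: Where do the structures for the energies come from?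

A: The saddle point and the minima on both sides were optimised at B3LYP-D3(BJ)/def2-SVP, and each other level here is a single point on those geometries.

B: Then three questions are open. How high is the saddle point at that level? What separates the two ends of the path? And what do the other levels give for each of these?

A: The setting, unless another is named: electronic energy, B3LYP-D3(BJ)/def2-SVP, the gas phase; a barrier is measured from the minimum at the reactant end of the path.

B: Start with the height of the saddle point.

A: The calculation gives a barrier of 11.8 kcal/mol at B3LYP-D3(BJ)/def2-SVP in the gas phase, in electronic energy, above the minimum at the reactant end of the path.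

B: And the two ends, with silicon on N5 and with silicon on O8?

A: For that pair of structures it finds a 1.8 kcal/mol reaction energy at B3LYP-D3(BJ)/def2-SVP in the gas phase, in electronic energy, between the minima at the two ends of the path.

B: Take the next single point on those geometries. How high is the saddle point there?

A: That single point yields a barrier of 10.8 kcal/mol at M06-2X/6-31G(d)//B3LYP-D3(BJ)/def2-SVP in the gas phase, in electronic energy, above the minimum at the reactant end of the path.

B: What does it give for the two ends?

A: For the ends it yields a 0.0 kcal/mol reaction energy at M06-2X/6-31G(d)//B3LYP-D3(BJ)/def2-SVP in the gas phase, in electronic energy, between the minima at the two ends of the path.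

B: Set that barrier against the geometry's own level.

A: Going from B3LYP-D3(BJ)/def2-SVP to M06-2X/6-31G(d)//B3LYP-D3(BJ)/def2-SVP, in electronic energy in the gas phase, moves the barrier, counted from the minimum at the reactant end of the path, by 1.0 kcal/mol, which counts as about the same.

B: A last single point remains, again on those geometries. What is the height of the saddle point?

A: Here the computed answer is a barrier of 10.4 kcal/mol at ωB97M-V/def2-TZVP//B3LYP-D3(BJ)/def2-SVP in the gas phase, in electronic energy, above the minimum at the reactant end of the path.

B: And the two ends?

A: They come with a 0.1 kcal/mol reaction energy at ωB97M-V/def2-TZVP//B3LYP-D3(BJ)/def2-SVP in the gas phase, in electronic energy, between the minima at the two ends of the path.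

B: Against the geometry's own level, then?

A: Going from B3LYP-D3(BJ)/def2-SVP to ωB97M-V/def2-TZVP//B3LYP-D3(BJ)/def2-SVP, in electronic energy in the gas phase, lowers the barrier, counted from the minimum at the reactant end of the path, by 1.4 kcal/mol.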